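Which bonds change in the step `C[C:2](=N)[CH3:3].O[OH:7]>>[H]/N=[C:2](\C)[O:7]O.[CH4:3]`, and how far, and which way, is its barrier corrected? As drawn, the reacting carbon C2 of the imine `C[C:2]([CH3:3])=N` stands in a carbon-nitrogen double bond and bears two methyl groups, one of them the labelled methyl carbon C3 with its three hydrogens. The imine has four non-hydrogen atoms. In hydrogen peroxide `O[OH:7]`, the reacting oxygen O7 bears the hydrogen H7 and a hydroxyl group. A carbon-hydrogen bond forms, a carbon-oxygen bond forms, a carbon-carbon bond breaks and a hydrogen-oxygen bond breaks: this step and the other members of its class, steps that start from two molecules, taken from a public data set and computed anew, share this pattern of bonds. Of a structure only the changing bonds, and which of them have an atom in common, decide on membership; 10 non-hydrogen atoms is the largest member's size. Two changes concern H7: O7-H7 breaks, one of the two oxygen-hydrogen bonds of the peroxide, and C3-H7 forms. Two changes concern C2: C3-C2 breaks, one of its two bonds to a methyl carbon, and C2-O7 forms. At the saddle point the reacting atoms C2, C3, O7 and H7 form a ring of four atoms. Every species drawn is neutral and open-chain. The products are `[H]/N=[C:2](\C)[O:7]O`, in which C2 bears the peroxide oxygen O7 in place of C3, and methane `[CH4:3]`, in which C3 bears the former H7 in place of C2. One level throughout, B3LYP-D3(BJ)/def2-SVP, gas phase, geometries and harmonic frequencies included; in this class two molecules meet at the saddle point; each barrier is taken from the separated molecules. The zero-point energy is the vibrational energy left at absolute zero; the saddle point's share less the starting point's is added to the electronic barrier. In electronic energy the barrier is 69.5 kcal/mol, with zero-point energy 66.3 kcal/mol: this step's correction comes to -3.2 kcal/mol. 66 steps counted for the class: a median correction of -3.2 kcal/mol, four in five between -4.1 kcal/mol and -1.3 kcal/mol; this step's correction lies inside that range. Taking 3.2 kcal/mol off the electronic barrier of each of these steps gave the one with zero-point energy to within 1.9 kcal/mol in at least four cases in five: the margin to keep. Applied here the rule yields 66.3 kcal/mol, the calculation 66.3 kcal/mol; that leaves 0.0 kcal/mol, which is inside the margin. With the geometries unchanged, a better level, ωB97M-V/def2-TZVP, gives this step an electronic barrier of 77.7 kcal/mol.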